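`C[C:6]1=[C:8](C)[C@H:3](c2ccoc2)[C:5]1=O`

I start with the substituents. C6 carries a methyl group, and so does C8. C3 carries one hydrogen and a furan ring, joined through a ring carbon of the furan. C5 carries the carbonyl oxygen. The reactant has a four-membered ring. Within it, C5 is joined to C3 and to C6, C6 is double-bonded to C8, and C8 is joined to C3. So C3 stands next to the carbonyl carbon, and both methyl-bearing carbons sit on the ring double bond. Now the whole step as drawn: `C[C:6]1=[C:8](C)[C@H:3](c2ccoc2)[C:5]1=O>>C[C:6](/[C:8](C)=[CH:3]\c1ccoc1)=[C:5]=O`. The step drawn here, read from left to right, is an electrocyclic ring opening of a cyclobutenone to a vinylketene.

What do I read on the right side? C5 now has double bonds to C6 and to oxygen. C6 keeps its methyl group. C8 keeps its methyl group and has a double bond to C3. C3 keeps its hydrogen and its furan ring. Both sides hold the same atoms, so one molecule goes in and one comes out. I commit to the bond list. One bond breaks: C5-C3. C5-C6 rises to a double bond. C8-C3 rises to a double bond. C6-C8 drops to a single bond. Nothing in the furan ring is on that list, and neither methyl group is.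

Before any number, I take the forecaster's line. The forecaster reasoned that nothing beyond these changes happens in the step, so it expected no intermediate. The path should then run in one stage. The forecaster argued that breaking a carbon-carbon sigma bond would cost energy. It expected the furan ring to help, since C3 would become a trigonal carbon in a conjugated chain. The ring should overlap with the forming double bond at the transition state, and that should lower the barrier. The forecaster thought the two methyl groups would have little net effect. It reasoned that the height of the barrier would come from the balance of the bond cost and the furan help. The forecaster pictured the transition state as central, with C5-C3 stretched and the ketene and diene geometry still unfinished.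

I take the path in order, from the reactant end. Two conventions have to stand first. Energies are given in electronic energy at B3LYP-D3(BJ)/def2-SVP in the gas phase, unless something else is named, and a barrier is counted from the minimum at the reactant end of the path. By bond order is meant the Wiberg bond order in the IAO basis, by charge the IAO charge.

Near the start of the stretch I look at C5-C3, the one bond that breaks. At 2% of the stretch of the path in which the bonds change the electronic energy at B3LYP-D3(BJ)/def2-SVP in the gas phase is 11.4 kcal/mol above the minimum at the reactant end of the path, with C5-C3 at 1.65 Å (bond order 0.83).

Then I want the top of the climb. Where does the transition state lie? The transition state comes at 53% of the stretch of the path in which the bonds change. As for its place, the blind forecast that the transition state would be central does not hold: judged by how far the bond changes have come, the transition state is late.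

Height next. The calculation gives a barrier of 28.0 kcal/mol in electronic energy above the minimum at the reactant end of the path at B3LYP-D3(BJ)/def2-SVP in the gas phase. Beside it stands a barrier of 32.2 kcal/mol in electronic energy above the minimum at the reactant end of the path at ωB97M-V/def2-TZVP//B3LYP-D3(BJ)/def2-SVP in the gas phase. The blind forecast of 28.0 kcal/mol for the barrier in electronic energy above the minimum at the reactant end of the path at B3LYP-D3(BJ)/def2-SVP in the gas phase was exactly right, which counts as a hit.

Now the shape of the whole climb. The blind forecast that the path would run in one stage holds: the path runs in one stage.

I go past the top and check the breaking bond once more. At 78% of the stretch of the path in which the bonds change the electronic energy at B3LYP-D3(BJ)/def2-SVP in the gas phase is 23.0 kcal/mol above the minimum at the reactant end of the path, with C5-C3 at 2.40 Å (bond order 0.16). The point at 78% of that stretch is not the path's end: its energy stands 19.5 kcal/mol above the minimum at the product end of the path. The whole step carries a reaction energy of 3.5 kcal/mol in electronic energy between the minima at the two ends of the path at B3LYP-D3(BJ)/def2-SVP in the gas phase.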